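On the left of `FC(F)(F)c1cccc([C:1](=[O:2])/[CH:6]=[C:5](/C(F)(F)F)[O:4][SiH3:9])c1>>FC(F)(F)c1cccc(/[C:1]([O:2][SiH3:9])=[CH:6]/[C:5](C(F)(F)F)=[O:4])c1`, the silyl group sits on O4, the oxygen on C5, and C5 also bears a trifluoromethyl group. C5 is double-bonded to C6, which carries one hydrogen and joins C1. C1 is a carbonyl carbon with O2 as its oxygen, and it bears a phenyl ring with a second trifluoromethyl group in the meta position. On the right, the silyl group sits on O2. The O2-Si9 bond forms and the O4-Si9 bond breaks. C1-C6 and C5-O4 each rise to a double bond, while O2-C1 and C6-C5 each drop to a single bond.

The step drawn here, read from left to right, is a 1,5-shift of a silyl group between the two oxygens of a silyl enol ether of a 1,3-dicarbonyl compound.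

The forecaster pictured silicon bound to both oxygens at the transition state. It reasoned that silicon would accommodate such bridging readily. It also reasoned that the conjugated chain held the two oxygens close, so the geometric cost should be small. The forecaster thought that the trifluoromethyl groups made O4 a poor donor toward silicon, and that this would nudge the barrier down. From the structures one would expect a barrier well below that of a bond-breaking process.

The forecaster reasoned that two effects opposed each other in the reaction energy. It argued that the product gained an enol ether conjugated with the aryl ring, and that the silyl group would bond more strongly to the richer oxygen. It also argued that a ketone beside a trifluoromethyl group would be destabilised, and that the reactant already enjoyed aryl-ketone conjugation. The forecaster concluded that the migration should be somewhat uphill.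

For the energies below, the level is ωB97M-V/def2-TZVP//B3LYP-D3(BJ)/def2-SVP in the gas phase and the energies are given in electronic energy, unless something else is named; a barrier is counted from the minimum at the reactant end of the path. The calculation places the saddle point at a barrier of 6.9 kcal/mol in electronic energy above the minimum at the reactant end of the path at ωB97M-V/def2-TZVP//B3LYP-D3(BJ)/def2-SVP in the gas phase. On the height of the climb, the blind forecast of 18.0 kcal/mol for the barrier in electronic energy above the minimum at the reactant end of the path at ωB97M-V/def2-TZVP//B3LYP-D3(BJ)/def2-SVP in the gas phase was 11.1 kcal/mol too high.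

With zero-point energy included, the saddle point stands at a barrier of 6.7 kcal/mol in electronic energy with zero-point energy above the minimum at the reactant end of the path at ωB97M-V/def2-TZVP//B3LYP-D3(BJ)/def2-SVP in the gas phase. The enthalpy comes to a barrier of 6.2 kcal/mol in enthalpy above the minimum at the reactant end of the path at ωB97M-V/def2-TZVP//B3LYP-D3(BJ)/def2-SVP in the gas phase. The harmonic treatment yields a barrier of 7.9 kcal/mol in free energy (harmonic, 1 atm) above the minimum at the reactant end of the path at ωB97M-V/def2-TZVP//B3LYP-D3(BJ)/def2-SVP in the gas phase. The other standard state gives a barrier of 7.9 kcal/mol in free energy (harmonic, 1 M) above the minimum at the reactant end of the path at ωB97M-V/def2-TZVP//B3LYP-D3(BJ)/def2-SVP in the gas phase. The treatment of low modes after Grimme places each vibration's entropy between that of a harmonic oscillator and that of a free rotor, the softer vibrations lying closer to the rotor, while zero-point energy and enthalpy stay harmonic. This treatment brings a barrier of 7.4 kcal/mol in free energy (low modes after Grimme, 1 atm) above the minimum at the reactant end of the path at ωB97M-V/def2-TZVP//B3LYP-D3(BJ)/def2-SVP in the gas phase. At the other standard state it brings a barrier of 7.4 kcal/mol in free energy (low modes after Grimme, 1 M) above the minimum at the reactant end of the path at ωB97M-V/def2-TZVP//B3LYP-D3(BJ)/def2-SVP in the gas phase.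

The electronic energy can also be taken to other levels on unchanged structures. On the geometries optimised at B3LYP-D3(BJ)/def2-SVP, the saddle point's and those of the minima on both sides, the barrier in electronic energy above the minimum at the reactant end of the path in the gas phase comes to 6.5 kcal/mol at B3LYP-D3(BJ)/def2-SVP, 7.9 kcal/mol at M06-2X/def2-TZVP, 8.3 kcal/mol at ωB97X-D/6-311+G(d,p) and 6.9 kcal/mol at ωB97M-V/def2-TZVP. In electronic energy in the gas phase, the change from B3LYP-D3(BJ)/def2-SVP to M06-2X/def2-TZVP//B3LYP-D3(BJ)/def2-SVP raises the barrier, counted from the minimum at the reactant end of the path, by 1.4 kcal/mol. Likewise, in electronic energy in the gas phase, the change from B3LYP-D3(BJ)/def2-SVP to ωB97X-D/6-311+G(d,p)//B3LYP-D3(BJ)/def2-SVP raises the barrier, counted from the minimum at the reactant end of the path, by 1.8 kcal/mol.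

The step carries a 0.8 kcal/mol reaction energy in electronic energy between the minima at the two ends of the path at B3LYP-D3(BJ)/def2-SVP in the gas phase. The path ends with a 1.3 kcal/mol reaction energy in electronic energy between the minima at the two ends of the path at ωB97M-V/def2-TZVP//B3LYP-D3(BJ)/def2-SVP in the gas phase. The blind forecast of 3.0 kcal/mol for the reaction energy in electronic energy between the minima at the two ends of the path at ωB97M-V/def2-TZVP//B3LYP-D3(BJ)/def2-SVP in the gas phase was 1.7 kcal/mol too high, which counts as a hit.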